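Start with what the forecaster could see: the structures, the bonds that change, the level, the medium and the question asked. It could not see a single number of the calculation. You are in the same seat now. Look at the step as drawn: `COC(=O)[N:9]=[N+:1]=[N-:8].CO/[CH:3]=[CH:5]/C>>COC(=O)[N:9]1[N:1]=[N:8][C@@H:3](OC)[C@@H:5]1C`.

The step drawn here, read from left to right, is a 1,3-dipolar cycloaddition of an azide to an alkene.

Partner A is `COC(=O)[N:9]=[N+:1]=[N-:8]`, which bears N1, N8 and N9, and partner B is `C/[CH:5]=[CH:3]/OC`, which bears C3 and C5.

Read the drawing before you reason about it. N9 carries the ester group, C3 carries the methoxy group and C5 carries the methyl group. N9-C5 and N8-C3 are new bonds, and they close a ring of five atoms: N9, N1, N8, C3 and C5. C5-C3 drops to a single bond, and so does N9-N1.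

What can you do with a drawing alone? The forecaster reasoned that the ester group on N9 should pull down the empty orbital of the azide. It also reasoned, mistakenly, that this group should make N9 the electrophilic end of the azide; that end is in fact the terminal nitrogen, N8. The forecaster argued that the methoxy group on C3 should push electron density onto C5 and make that carbon the nucleophilic end. On the forecaster's mistaken view of N9, the bond pairing on the drawing should suit this polarization, and N9-C5 should run ahead of N8-C3. The forecaster pictured N8 as only beginning to engage C3.

And the barrier? The forecaster expected this pairing of partners to narrow the frontier gap, so the barrier should sit beneath that of an unactivated azide with a plain alkene. It reasoned that organizing the two partners into the cyclic geometry should still cost some free energy. The forecaster concluded with one figure for the barrier and one length for each forming bond, and it expected the smaller length for N9-C5. The forecaster judged the overall position of the transition state to be central.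

Now leave the drawing and open the calculation. Is there a true saddle point to talk about? The optimised structure has a single imaginary frequency of 336i cm-1. Inside that mode, of the stretching of the two forming bonds in the imaginary mode, N8-C3 makes up 63%. Does the path pause anywhere on its way? The path has a single stage.

Take the contacts one at a time, beginning at the ester end of the azide. The saddle point has an N9-C5 distance of 2.16 Å at the transition state. The forecast of 2.05 Å for N9-C5 is 0.11 Å shorter than the calculated value and counts as a hit.

Move across the ring to the carbon with the methoxy group. Here the structure shows an N8-C3 distance of 2.23 Å. The forecast of 2.38 Å for N8-C3 is 0.15 Å longer than the calculated value and counts as a hit.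

For a sense of scale, the ring in the calculation has an N9-C5 distance of 1.47 Å at the product end of the path and an N8-C3 distance of 1.49 Å.

Energies come next. For all of them, the level is PBE0-D3(BJ)/def2-TZVP//B3LYP-D3(BJ)/def2-SVP in the gas phase, the energies are given in free energy (harmonic, 1 atm) and a barrier is counted from the complex of the two partners, unless something else is named. Which pair of frontier orbitals faces the smaller gap? The gap from the HOMO of partner A to the LUMO of partner B at B3LYP-D3(BJ)/def2-SVP, 9.0 eV, is larger than the gap from the HOMO of partner B to the LUMO of partner A at B3LYP-D3(BJ)/def2-SVP, 4.3 eV.

What does it cost to bend the two molecules into the geometry of the saddle point? The electronic distortion energy of partner B at B3LYP-D3(BJ)/def2-SVP in the gas phase, 9.4 kcal/mol, is smaller than that of partner A, 25.8 kcal/mol. What do they get back from each other there? The 25.8 kcal/mol of electronic energy to distort partner A, the 9.4 kcal/mol of electronic energy to distort partner B and the electronic interaction energy of -19.2 kcal/mol between them add up to the barrier of 16.0 kcal/mol in electronic energy above the separated molecules at B3LYP-D3(BJ)/def2-SVP in the gas phase.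

Then comes the number you have been waiting for. The calculation gives a 23.8 kcal/mol barrier in free energy (harmonic, 1 atm) above the complex of the two partners at PBE0-D3(BJ)/def2-TZVP//B3LYP-D3(BJ)/def2-SVP in the gas phase. The blind forecast of 21.0 kcal/mol for the barrier in free energy (harmonic, 1 atm) above the complex of the two partners at PBE0-D3(BJ)/def2-TZVP//B3LYP-D3(BJ)/def2-SVP in the gas phase lies 2.8 kcal/mol under the calculated value.

Beyond the saddle point the path reaches the closed ring, with a reaction energy of -23.3 kcal/mol in free energy (harmonic, 1 atm) between the minima at the two ends of the path at PBE0-D3(BJ)/def2-TZVP//B3LYP-D3(BJ)/def2-SVP in the gas phase.

One thing remains: where the saddle point stands on the path. Electrons and bonds come next. For those, the charges are IAO charges and the bond orders are of Wiberg's kind, in the IAO basis, at B3LYP-D3(BJ)/def2-SVP. How much charge has crossed between the two molecules? Partner B has given up 0.20 e of charge at the transition state, and partner A has taken up 0.20 e of charge at the transition state.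

Next, look at the bonds of the two starting molecules. At the saddle point you find a bond order of 1.47 for C5-C3 at the transition state, a bond order of 1.34 for N9-N1 and a bond order of 2.12 for N1-N8.

And the new contacts? The bond order of N9-C5 at the transition state, 0.30, and that of N8-C3, 0.32, are about the same. Put those values against the bond orders of the ring: N9-C5 has covered 31% of the way to its product bond order at the transition state, and N8-C3 has covered 33% of the way to its product bond order. On average the two forming bonds stand at 32% of their change in bond order.

Where, then, does the saddle point stand? The blind forecast that the transition state would be central does not hold: the transition state is early.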